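Exam question: for the step `FC(F)(F)Oc1ccc([C:8]#[N+:3][S-:4])cc1.N#C[C:5]#[C:2]C#N>>N#C[c:5]1[c:8](-c2ccc(OC(F)(F)F)cc2)[n:3][s:4][c:2]1C#N`, trace the path from the reactant end to the product end, and state where the transition state lies, how high it stands and how the new bonds change.

On the left, C8 carries a benzene ring whose para position bears the trifluoromethoxy group, and C8 is triply bonded to N3. N3 holds a formal positive charge and is joined to S4, which holds a formal negative charge, so C8 and S4 are the two ends of the three-atom chain C8, N3, S4. In the partner, C5 and C2 are joined by a triple bond, and each of them bears one cyano group. Two bonds form: C8-C5 and S4-C2. C8-N3 and C5-C2 are drawn as triple bonds on the left and stand inside the ring on the right. The aryl group stays on C8, and the cyano groups stay on C5 and C2. The drawn product has a five-membered ring.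

As drawn, from left to right, this step is a 1,3-dipolar cycloaddition of a nitrile sulfide to an alkyne.

The drawing alone leaves three things open: the place of the transition state, its height, and the way the two new bonds change relative to each other. Energies and bond orders enter from here on, and they are read as follows. Barriers are counted from the complex of the two partners; unless something else is named they are given in electronic energy, in the gas phase, at B3LYP-D3(BJ)/def2-SVP. The bond orders are of Wiberg's kind, in the IAO basis.

Where does the transition state lie? The transition state lies at 33% of the stretch of the path in which the bonds change. How high does it stand? The computed climb comes out as a barrier in electronic energy above the complex of the two partners at B3LYP-D3(BJ)/def2-SVP in the gas phase that comes to 9.3 kcal/mol, with a barrier in electronic energy above the complex of the two partners at ωB97M-V/def2-TZVP//B3LYP-D3(BJ)/def2-SVP in the gas phase that comes to 8.9 kcal/mol beside it. How far have the bond changes come at the transition state? Judged by how far the bond changes have come at the transition state, 20% on average (under 40% early, over 60% late), the transition state is early; the per cent of the stretch says where it lies on the way, which is another measure. The path runs in one stage.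

The atoms to watch next are C8 and C5 on one side of the forming ring and S4 and C2 on the other. At 49% of the stretch of the path in which the bonds change the electronic energy at B3LYP-D3(BJ)/def2-SVP in the gas phase is 5.7 kcal/mol above the complex of the two partners, with C8-C5 at 2.20 Å (bond order 0.40), S4-C2 at 2.34 Å (0.50).

Where on the stretch does each new bond reach the middle of its change? S4-C2 reaches half of its change at 55% of the stretch of the path in which the bonds change, and C8-C5 reaches half of its change at 60% of that stretch. Do S4-C2 and C8-C5 change together or one after the other? Along the path S4-C2 and C8-C5 change together.

Then the same two pairs of atoms, C8 with C5 and S4 with C2, come up once more. At 97% of the stretch of the path in which the bonds change the electronic energy at B3LYP-D3(BJ)/def2-SVP in the gas phase is 49.3 kcal/mol below the complex of the two partners, with C8-C5 at 1.52 Å (bond order 1.12), S4-C2 at 1.87 Å (1.07). At 97% of that stretch the path is not yet at its end: the energy there lies 19.9 kcal/mol above the minimum at the product end of the path. Over the whole step the calculation gives a -69.2 kcal/mol reaction energy in electronic energy between the minima at the two ends of the path at B3LYP-D3(BJ)/def2-SVP in the gas phase. On the same geometries the more reliable ωB97M-V/def2-TZVP puts this step's reaction energy about 12 kcal/mol lower than B3LYP-D3(BJ)/def2-SVP does, which would make it about -81 kcal/mol.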